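Which bonds have to be made and broken between the labelled atoms of `C=C(C)/[CH:9]=[CH:4]/[CH:1]=[CH:8]\[CH:7]=[CH2:3]>>C=C(C)[C@H:9]1[CH2:3][CH:7]=[CH:8][CH:1]=[CH:4]1`?

The step drawn here, read from left to right, is a 6 pi electrocyclic ring closure.

One new sigma bond has to be made: C3-C9 forms, between the two ends of a chain of six labelled carbons. No sigma bond has to be broken. C3-C7, C8-C1 and C4-C9 each drop to a single bond. C7-C8 and C1-C4 each rise to a double bond.

What is the molecule that enters the step? It is an open-chain conjugated tetraene. Its labelled chain runs from the methylene end C3 through C7, C8, C1 and C4 to C9. The double bond between C1 and C8 is drawn cis, with C4 and C7 on the same side. The double bond between C4 and C9 is drawn trans, with C1 and the substituent of C9 on opposite sides.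

What sits at the reacting atoms? C3 carries two hydrogens. C7, C8, C1 and C4 carry one hydrogen each. C9 carries one hydrogen and an isopropenyl group, and the double bond of that group is drawn the same on both sides of the arrow.

What is new in the product? It is a cyclohexadiene, and its new ring is six-membered. C3 is now a ring methylene. C9 is now a ring carbon with four single bonds, bearing its hydrogen and the isopropenyl group, and it is drawn as a stereocentre of one configuration.

Both barriers are electronic energies in the gas phase, counted from the reactant at its lowest located minimum, on geometries from B3LYP-D3(BJ)/def2-SVP.

Between M06-2X/def2-TZVP and ωB97M-V/def2-TZVP this step's barrier moves by -0.8 kcal/mol: from 32.6 kcal/mol to 31.8 kcal/mol.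

Of its class 171 steps are computed alike: for them that move has a median of -0.4 kcal/mol, and eight of ten lie between -1.0 kcal/mol and +0.2 kcal/mol: this step lies inside that span.

A small median move, -0.4 kcal/mol: on a next step of this class computed alike allow for 0.6 kcal/mol around the barrier at M06-2X/def2-TZVP with the median added: so near the sum came to the barrier at ωB97M-V/def2-TZVP in eight of ten or more of these steps.

For this step the sum is 32.2 kcal/mol and the barrier at ωB97M-V/def2-TZVP 31.8 kcal/mol: 0.4 kcal/mol apart, within the allowance.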